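`C(c1c(nc2n1cnc(c2)C)C)[N:7]1CCN(CC1)c1ccccc1.[CH3:8][Br:1]`

The forecaster pictured N7 attacking C8 from behind in `C(c1c(nc2n1cnc(c2)C)C)[N:7]1CCN(CC1)c1ccccc1.[CH3:8][Br:1]>>c12nc(c(C[N+:7]3([CH3:8])CCN(CC3)c3ccccc3)n2cnc(C)c1)C.[Br-:1]`. It thought of a single move, with bromide pushed out at the far side of C8. What happens here is an SN2 attack on an alkyl halide by a tertiary amine.

I read the drawn change for myself. N7-C8 forms. C8-Br1 breaks. N7 sits in the piperazine ring and carries the methylene group on the fused ring system. In the product N7 bears a positive charge and bromide stands apart as an anion.

Before any number, I go through the reasoning. The forecaster reasoned that two neutral molecules must build an ion pair here with nothing around them to stabilise it. It argued that charge separation should progress far before the energy turns over. That would push the barrier up. The forecaster judged the carbon-bromine bond weak and bromide a good leaving group. It reasoned that this should help. The forecaster judged N7 a fairly strong nucleophile. It argued that the fused ring system could stabilise the negative charge growing on the departing bromine. It reasoned that the whole molecule should polarise around the developing dipole. It reasoned that attractive contacts at the transition state should also lower the barrier. The forecaster concluded that the barrier should lie below that of small amines. It expected the carbon-bromine bond to be clearly stretched. It expected N7-C8 to stay longer than a finished ammonium bond and to be far along.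

Now the calculation. The origin of both energies and geometries is a neural network potential, OrbMol v2. Barriers start from the separated molecules, in gas-phase electronic energy, except where stated.

How high is the climb? I get a barrier that comes to 21.9 kcal/mol. The blind forecast of 14.0 kcal/mol for the barrier turned out 7.9 kcal/mol too low. One initial conformer underlies the barrier.

Next come the two bonds, one at a time. GFN2-xTB supplied the Wiberg bond orders and the charges.

I take C8-Br1 and look at the reactants. There I find C8-Br1 at 1.94 Å at the reactant end. Beside it I set C8-Br1 with a bond order of 0.57 in the transition state and a C8-Br1 distance of 2.46 Å in the transition structure. The forecast of 2.48 Å for C8-Br1 ended up 0.02 Å too long.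

Now N7-C8, the new bond. I read an N7-C8 distance of 1.51 Å at the path's end. Next to it I place N7-C8 with a bond order of 0.38 in the transition state and an N7-C8 distance of 1.94 Å at the saddle point. The guess of 2.05 Å for N7-C8 came out 0.11 Å too long. The potential was trained to match ωB97M-V in def2-TZVPD.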